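The tert-butyl member is drawn as `CC(C)[C@H:1](C(C)(C)C)[C:7](=O)[N:8]=[N+:5]=[N-:4]>>CC(C)[C@H:1](C(C)(C)C)[N:8]=[C:7]=O.[N:5]#[N:4]`, and the (methoxycarbonyl)methyl member as `COC(=O)C[C@H:1](C(C)C)[C:7](=O)[N:8]=[N+:5]=[N-:4]>>COC(=O)C[C@H:1](C(C)C)[N:8]=[C:7]=O.[N:5]#[N:4]`. The two reactions shown share their class: either one, taken from left to right as drawn, is a Curtius rearrangement.

Both reactions share the same reacting chain on the left-hand side, an acyl azide: C1 carries the carbonyl carbon C7, C7 is bonded to N8, and the chain runs on through N5 to the terminal N4. Each left-hand side is a single molecule. Each right-hand side holds two molecules, an isocyanate and dinitrogen, and the dinitrogen consists of N5 and N4. The same bonds change in the tert-butyl member and in the (methoxycarbonyl)methyl member. C1-N8 is the new bond, while C1-C7 and N8-N5 are lost. C7-N8 rises to a double bond, and N5-N4 rises to a triple bond. The one group that is changed sits on C1: a tert-butyl group in the tert-butyl member, and in the (methoxycarbonyl)methyl member a (methoxycarbonyl)methyl group, attached through its methylene carbon, with the ester carbon one atom beyond it. On both sides of each reaction this group is bonded directly to C1, the atom that exchanges C7 for N8 as its neighbour.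

What is compared throughout is the reaction energy at B3LYP-D3(BJ)/def2-SVP in the gas phase; both reaction energies are defined alike: the difference between the separate, relaxed molecules of the two sides, with the left-hand side subtracted; the same structures, optimised at B3LYP-D3(BJ)/def2-SVP, are used for both kinds of energy, and the harmonic frequencies come from that level; a difference of 1.0 kcal/mol or less is too close to call; above that, the lower reaction energy is the more negative or less positive one; in the zero-point-corrected energy each molecule's electronic energy is raised by the zero-point energy of its harmonic vibrations. In electronic energy, -46.1 kcal/mol is computed as the reaction energy of the tert-butyl member, -44.7 kcal/mol as that of the (methoxycarbonyl)methyl member; the difference comes to 1.4 kcal/mol, and the lower value belongs to the tert-butyl member. The tert-butyl member has a reaction energy of -48.8 kcal/mol in the zero-point-corrected energy, the (methoxycarbonyl)methyl member one of -47.2 kcal/mol: a difference of 1.6 kcal/mol, and the tert-butyl member lies lower. The (methoxycarbonyl)methyl member's reaction energy less the tert-butyl member's equals the energy of an exchange on paper, in which the (methoxycarbonyl)methyl member's reaction runs forwards and the tert-butyl member's backwards. The shifts from electronic energy to the zero-point-corrected energy are -2.7 kcal/mol (the tert-butyl member) and -2.5 kcal/mol (the (methoxycarbonyl)methyl member); that takes the difference from +1.4 kcal/mol to +1.6 kcal/mol: a change of 0.2 kcal/mol. For this class the count runs over 297 pairs, which draw on 203 reactions: signs aside, the median is 2.6 kcal/mol for a reaction energy's shift and 0.1 kcal/mol for a difference's change, and 0.2 kcal/mol bounds the change in eight pairs out of ten; of 148 pairs with a lower member in electronic energy, that member is still the lower in the zero-point-corrected energy in 138, the other one in none, and the call is too close in 10; that count includes this pair. If the pair is a new one of this class, the difference in electronic energy is kept as the estimate in the zero-point-corrected energy, with 0.2 kcal/mol either way covering eight cases out of ten; of the 148 ranked pairs the ranking survives in 138; the 0.1 kcal/mol of a difference compares with 2.6 kcal/mol for a reaction energy on its own: at least double; agreement between the two settings is counted; the accuracy of the harmonic treatment is a separate matter. The rule, applied to this pair, misses by 0.2 kcal/mol, within the 0.2 kcal/mol allowed; the ranking is the same both times: the tert-butyl member lies lower in electronic energy and in the zero-point-corrected energy.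

How often such an estimate holds was counted on some computed cases of the class; for further cases it may hold less often.

B3LYP-D3(BJ)/def2-SVP puts the electronic reaction energies too high: on the same geometries ωB97M-V/def2-TZVP gives -55.0 kcal/mol for the tert-butyl member and -53.7 kcal/mol for the (methoxycarbonyl)methyl member.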